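Question: in the step `O[C@@H]1[C@H]2[C@@H](C[C@](C1)([N:4]1CCCC1)C[C@@H]2c1ccccc1)c1ccccc1.C[CH2:5][Br:9]>>C1C[N+:4](CC1)([C@@]12C[C@@H]([C@@H]([C@H](C1)O)[C@@H](C2)c1ccccc1)c1ccccc1)[CH2:5]C.[Br-:9]`, which bonds change, what does the transition state look like, and how large is the barrier?

The substrate carries a saturated five-membered ring of one nitrogen and four carbons. That nitrogen is N4, which has three bonds to carbon and carries no hydrogen. The carbon bearing N4 has no hydrogen either and is bonded to three methylene groups. The same skeleton holds a hydroxyl group and two phenyl groups, each on a carbon separated from the carbon bearing N4 by one of these methylene groups. In the bromoethane, C5 carries a methyl group, two hydrogens and Br9.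

Two bonds change: N4-C5 forms and C5-Br9 breaks. In the product, N4 has four bonds to carbon and a formal positive charge, and Br9 stands apart as bromide. As drawn, the step is a halide displacement at carbon by a tertiary amine.

How long are the two bonds at the transition state? The bromoethane has a C5-Br9 distance of 1.96 Å in the path's first minimum. The calculation finds 2.07 Å for N4-C5 and 2.52 Å for C5-Br9 at the transition state, with an angle N4-C5-Br9 of 155° in the transition structure. The product has an N4-C5 separation of 1.52 Å in the path's last minimum.

Here, the charges and the Wiberg bond orders are those of GFN2-xTB. What bond orders do the two bonds have at the transition state? The computed structure shows an N4-C5 bond order of 0.31 at the transition state and a C5-Br9 bond order of 0.55.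

Which partner gives electrons? The substrate has given up charge at the saddle point, and the bromoethane has taken up charge at the transition state.

How large is the barrier? The source of both energies and geometries is OrbMol v2 (a neural network potential). For the energy, gas-phase electronic energy is meant, measured from the isolated molecules, unless said otherwise. The computed step has a 26.1 kcal/mol barrier. The path was traced from a single starting conformer. The potential imitates ωB97M-V in def2-TZVPD.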